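Question: for the acetyl shift from nitrogen to oxygen in `CC(=O)NC(=O)O`, state what happens to the bonds, and state how the barrier and the reaction energy change from one level of theory to the next.

Answer. Start with the groups around the reacting atoms, using the labelled reactant `C[C:5](=O)[NH:1][C:7](O)=[O:8]`. N1 carries one hydrogen and stands between two carbonyl carbons. C5 is the carbon of the acetyl group, bearing a methyl group and a doubly bonded oxygen. C7 is the carbon of the carbamic acid end, bearing a hydroxyl group and the doubly bonded oxygen O8. In the product `[H]/[N:1]=[C:7](\O)[O:8][C:5](C)=O` the acetyl group sits on O8, and N1 keeps its hydrogen.

From the two drawings the bond changes can be read directly. The bond C5-O8 forms. The bond N1-C5 breaks. The bond N1-C7 rises to a double bond. The bond C7-O8 drops to a single bond. The atoms N1, C5, O8 and C7 take part, and at the saddle point the reacting atoms form a ring of four atoms.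

How high is the climb to that saddle point, and where does the product end lie in energy? A convention is needed for any such number: energies are given in electronic energy at B3LYP-D3(BJ)/def2-SVP in the gas phase, unless something else is named, and a barrier is counted from the minimum at the reactant end of the path. The saddle point and the minima on both sides were optimised at that level, and every other level is a single point on those geometries. For the geometries' own level the calculation gives a barrier of 47.9 kcal/mol in electronic energy above the minimum at the reactant end of the path at B3LYP-D3(BJ)/def2-SVP in the gas phase. For the whole step it gives a 29.3 kcal/mol reaction energy in electronic energy between the minima at the two ends of the path at B3LYP-D3(BJ)/def2-SVP in the gas phase.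

What does each of the other levels do to these two numbers? Take the parent level without the correction term to begin with, in the same basis set. The calculation gives a barrier of 47.9 kcal/mol in electronic energy above the minimum at the reactant end of the path at B3LYP/def2-SVP//B3LYP-D3(BJ)/def2-SVP in the gas phase. As for the shift, in electronic energy in the gas phase, the change from B3LYP-D3(BJ)/def2-SVP to B3LYP/def2-SVP//B3LYP-D3(BJ)/def2-SVP moves the barrier, counted from the minimum at the reactant end of the path, by 0.0 kcal/mol, which counts as about the same. The step itself comes out with a 29.1 kcal/mol reaction energy in electronic energy between the minima at the two ends of the path at B3LYP/def2-SVP//B3LYP-D3(BJ)/def2-SVP in the gas phase.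

Next come the two levels in the other basis set. For one of them the calculation gives a barrier of 47.8 kcal/mol in electronic energy above the minimum at the reactant end of the path at M06-2X/def2-TZVP//B3LYP-D3(BJ)/def2-SVP in the gas phase. Against the starting level, in electronic energy in the gas phase, the change from B3LYP-D3(BJ)/def2-SVP to M06-2X/def2-TZVP//B3LYP-D3(BJ)/def2-SVP moves the barrier, counted from the minimum at the reactant end of the path, by 0.2 kcal/mol, which counts as about the same. The step here comes with a 26.4 kcal/mol reaction energy in electronic energy between the minima at the two ends of the path at M06-2X/def2-TZVP//B3LYP-D3(BJ)/def2-SVP in the gas phase.

For the remaining level the calculation gives a barrier of 46.0 kcal/mol in electronic energy above the minimum at the reactant end of the path at ωB97M-V/def2-TZVP//B3LYP-D3(BJ)/def2-SVP in the gas phase. The step comes with a 27.3 kcal/mol reaction energy in electronic energy between the minima at the two ends of the path at ωB97M-V/def2-TZVP//B3LYP-D3(BJ)/def2-SVP in the gas phase. As for the shift of the barrier, in electronic energy in the gas phase, the change from B3LYP-D3(BJ)/def2-SVP to ωB97M-V/def2-TZVP//B3LYP-D3(BJ)/def2-SVP lowers the barrier, counted from the minimum at the reactant end of the path, by 1.9 kcal/mol.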